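The forecaster could see the structures, the bonds that change, the level and the medium, while the calculation's numbers would stay hidden from it. The reaction as drawn is `O=c1o[cH:8][cH:9][c:4](C(F)(F)F)[cH:2]1.CO[C:6]#[C:3]C>>CO[C:6]1=[C:3](C)[C@@H:8]2OC(=O)[C@H:2]1[C:4](C(F)(F)F)=[CH:9]2`. The step drawn here, read from left to right, is a Diels-Alder reaction of a 2-pyrone with an alkyne. Partner A is `O=c1[cH:2][c:4](C(F)(F)F)[cH:9][cH:8]o1`, which bears C2, C4, C8 and C9, and partner B is `C[C:3]#[C:6]OC`, which bears C3 and C6.

The ring of partner A has six atoms. Starting from the carbonyl carbon, it runs through the ring oxygen to C8, then to C9, C4 and C2, and so back to the carbonyl carbon. The trifluoromethyl group stands on C4. Partner B carries the methoxy group on C6 and a methyl group on C3. Two bonds form, C2-C6 and C8-C3, and the ring oxygen and the carbonyl carbon end up as a bridge between C8 and C2. C4-C9 rises to a double bond, while C2-C4 and C9-C8 drop to single bonds. C6-C3 drops from a triple bond to a double bond.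

The forecaster pictured partner A as an electron-poor diene made up of C8, C9, C4 and C2. It reasoned that the methoxy group would push electron density onto C3, making that carbon the nucleophilic end of partner B. The forecaster judged C8 to be the most electrophilic end of partner A. From this pairing it expected a distinctly unequal approach. The forecaster expected C8-C3 to be the shorter, more developed bond, and it expected C2-C6 to lag well behind. The forecaster reasoned that giving up the stabilization of the pyrone ring should make the step costly, and it reasoned that the methoxy group, paired with the trifluoromethyl group and the lactone, should lower that cost considerably. It judged that the shorter bond would already be substantially developed, and it concluded that the transition state should be central.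

The optimised saddle point has a C2-C6 distance of 2.24 Å at the transition state. The forecast of 2.65 Å for C2-C6 was 0.41 Å too long. The second new bond comes out with a C8-C3 distance of 2.28 Å. The forecast of 2.15 Å for C8-C3 was 0.13 Å too short, which counts as a hit. C8-C3 at the transition state, 2.28 Å, is longer than C2-C6, 2.24 Å. Where the path ends, the structure has a C2-C6 distance of 1.53 Å at the product end of the path and a C8-C3 distance of 1.53 Å.

For how far the bonds have come, the bond orders are of Wiberg's kind, in the IAO basis and the charges are IAO charges, at B3LYP-D3(BJ)/def2-SVP. The two forming bonds register C2-C6 with a bond order of 0.29 at the transition state and C8-C3 with a bond order of 0.30. At the transition state, C2-C6 and C8-C3 are about equally far along, with a synchronicity of 1.00 at the transition state. The approach is thus more even than the forecaster expected: C2-C6 does not lag well behind C8-C3. The two forming bonds have made 30% of their change in bond order on average at the transition state. The blind forecast that the transition state would be central does not hold: the transition state is early. Along the path the bonds change in one stage, and along the path C8-C3 and C2-C6 change together. The ring of partner A shows C4-C9 with a bond order of 1.39 at the transition state, C2-C4 with a bond order of 1.39 and C9-C8 with a bond order of 1.40. The multiple bond of partner B appears as C6-C3 with a bond order of 2.31. Between the two partners, the saddle point carries a net charge of -0.02 e on partner A at the transition state and a net charge of 0.02 e on partner B at the transition state.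

The energies remain. Unless something else is named, an energy here is an electronic energy at ωB97M-V/def2-TZVP on geometries from B3LYP-D3(BJ)/def2-SVP in the gas phase, and a barrier is counted from the complex of the two partners. The frontier orbitals of the separate partners come first: partner B has the HOMO of partner B at -6.2 eV at B3LYP-D3(BJ)/def2-SVP, and partner A has the LUMO of partner A at -2.5 eV at B3LYP-D3(BJ)/def2-SVP. Of the two possible pairings, the gap from the HOMO of partner B to the LUMO of partner A at B3LYP-D3(BJ)/def2-SVP, 3.7 eV, is smaller than the gap from the HOMO of partner A to the LUMO of partner B at B3LYP-D3(BJ)/def2-SVP, 8.7 eV. Bending each partner into its shape at the saddle point comes at a cost, and the electronic distortion energy of partner A at B3LYP-D3(BJ)/def2-SVP in the gas phase, 18.5 kcal/mol, is larger than that of partner B, 15.8 kcal/mol. Opposite that cost stands an electronic interaction energy of -16.3 kcal/mol between the two distorted partners at the transition state at B3LYP-D3(BJ)/def2-SVP in the gas phase. Over the whole step, the calculation arrives at a reaction energy in electronic energy between the minima at the two ends of the path at ωB97M-V/def2-TZVP//B3LYP-D3(BJ)/def2-SVP in the gas phase that comes to -41.1 kcal/mol.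

That leaves the climb itself, which can be read across several functionals: with the saddle point and the minima on both sides kept as optimised at B3LYP-D3(BJ)/def2-SVP, the barrier in electronic energy above the complex of the two partners in the gas phase comes to 26.9 kcal/mol at B3LYP-D3(BJ)/def2-SVP, 28.3 kcal/mol at M06-2X/6-311+G(d,p), 29.3 kcal/mol at M06-2X/def2-TZVP, 24.0 kcal/mol at PBE0-D3(BJ)/def2-TZVP and 28.4 kcal/mol at ωB97M-V/def2-TZVP. The blind forecast of 21.0 kcal/mol for the barrier in electronic energy above the complex of the two partners at ωB97M-V/def2-TZVP//B3LYP-D3(BJ)/def2-SVP in the gas phase was 7.4 kcal/mol too low.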